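I start with the ring of six atoms in which the bonds change, and I read it off the drawing: `CC[C:4]#[C:2][CH2:6][B:7](OC)OC.FC(F)[CH:8]=[O:5]>>CC[C:4](=[C:2]=[CH2:6])[C@@H:8](C(F)F)[O:5][B:7](OC)OC`. The step drawn here, read from left to right, is a propargylboration of an aldehyde, in which the far end of the triple bond takes the carbonyl carbon over a ring of six. Partner A is `CC[C:4]#[C:2][CH2:6][B:7](OC)OC`, which bears C2, C4, C6 and B7, and partner B is `[O:5]=[CH:8]C(F)F`, which bears O5 and C8.

I walk round the ring: C4, C2, C6, B7, O5, C8, and back to C4. Two bonds form, C4-C8 and B7-O5. One breaks, C6-B7. O5-C8 drops to a single bond. C2-C6 rises to a double bond. C4-C2 is triple on the left and double on the right.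

Now the neighbours. C4 carries the ethyl group. C8 carries the difluoromethyl group and a hydrogen. B7 carries two methoxy groups. C6 is a methylene end.

That gives me my questions. How long are the three bonds at the saddle point? Which of the two new bonds has come further? Where on the path does the saddle point lie?

I take the lengths. The optimised structure has C4-C8 at 2.37 Å and B7-O5 at 1.63 Å and C6-B7 at 1.70 Å at the transition state.

I need a measure of progress, and here the charges are IAO charges and the bond orders are of Wiberg's kind, in the IAO basis, at B3LYP-D3(BJ)/def2-SVP. I set the two new bonds side by side: the bond order of C4-C8 at the transition state, 0.22, is smaller than that of B7-O5, 0.59. B7-O5 is further along than C4-C8 at the transition state. In percent, B7-O5 stands at 54% of its change in bond order at the transition state, and C4-C8 stands at 22% of its change in bond order.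

Now the position on the path. The three forming and breaking bonds have made 33% of their change in bond order on average, and the transition state is early.

Does charge pass between the partners? Partner B has given up 0.05 e of charge at the transition state, and partner A has taken up 0.05 e of charge at the transition state.

I turn to energies, and unless the sentence names something else, read every energy as electronic energy at ωB97M-V/def2-TZVP on geometries from B3LYP-D3(BJ)/def2-SVP in the gas phase and every barrier as measured from the separated molecules. What does it cost to bend each partner into shape? The electronic distortion energy of partner A at B3LYP-D3(BJ)/def2-SVP in the gas phase, 29.5 kcal/mol, is larger than that of partner B, 8.6 kcal/mol. Against that cost stands an electronic interaction energy of -39.6 kcal/mol between the two distorted partners at the transition state at B3LYP-D3(BJ)/def2-SVP in the gas phase.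

How high is the step? The calculation gives a 5.1 kcal/mol barrier in electronic energy above the separated molecules at ωB97M-V/def2-TZVP//B3LYP-D3(BJ)/def2-SVP in the gas phase.

Where does it end? The step closes with a reaction energy that comes to -49.7 kcal/mol in electronic energy between the separate, relaxed molecules of the two sides at ωB97M-V/def2-TZVP//B3LYP-D3(BJ)/def2-SVP in the gas phase.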